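How high is the barrier when a pyridine with a benzyl group takes an oxygen atom from a dioxirane, and how do I estimate it for a further step of this kind?

Let us read the drawing from left to right: `c1ccc(Cc2cccc[n:4]2)cc1.[CH2:9]1[O:6][O:7]1>>c1ccc(Cc2cccc[n+:4]2[O-:6])cc1.[CH2:9]=[O:7]`. As drawn, from left to right, this step is an oxidation of a pyridine at nitrogen to its N-oxide by a dioxirane.

Begin with the pyridine. Its ring is six-membered: five carbons and one nitrogen, labelled N4. N4 has two ring carbons as neighbours, carries no formal charge and bears neither a hydrogen nor any other substituent. One of those two neighbours carries a benzyl group, a methylene that links the pyridine ring to a phenyl ring; the other neighbour carries a hydrogen.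

Now the dioxirane. It is a three-membered ring of C9, O6 and O7. C9 bears two hydrogens and is singly bonded to both oxygens, and the two oxygens are singly bonded to each other. Neither oxygen bears any group outside the ring.

Between the two sides of the arrow, N4-O6 forms, O6-O7 breaks and O6-C9 breaks. O7-C9 rises to a double bond. What is new on the right is an N-oxide and a molecule of formaldehyde. N4 now bears O6 and a positive formal charge, while O6 is bonded to N4 alone and bears a negative formal charge. C9 keeps its two hydrogens and is doubly bonded to O7.

The two barriers told here count from the separated molecules; in this class two molecules meet at the saddle point; all at B3LYP-D3(BJ)/def2-SVP, geometries and harmonic frequencies too, as ideal gases at 298.15 K and 1 atm each. The Gibbs free energy of activation is the electronic barrier plus the changes in zero-point energy and thermal enthalpy, plus the entropy term, which is minus the temperature times the change in entropy. The electronic barrier of this step, 4.3 kcal/mol, becomes 17.0 kcal/mol in free energy: the correction amounts to +12.7 kcal/mol. At the saddle point the two partners travel and tumble as one body; the free motion that is lost shows in the entropy term, +12.4 kcal/mol by itself. Four in five corrections among 33 counted steps of this class fall between +9.9 kcal/mol and +12.5 kcal/mol; the median is +11.9 kcal/mol; the step told here lies over that range. To estimate a further step of this class, add 11.9 kcal/mol to its electronic barrier and expect to be within 2.0 kcal/mol, as for at least four in five counted steps. Tried on this step: 4.3 kcal/mol and 11.9 kcal/mol add up to 16.2 kcal/mol; the calculation gives 17.0 kcal/mol: 0.8 kcal/mol off, inside the margin; the margin is the greater distance from the median to an end of the range, so a step past the end nearer the median may still fall inside it. B3LYP-D3(BJ)/def2-SVP puts this step's electronic barrier too low. On the same geometries ωB97M-V/def2-TZVP gives this step an electronic barrier of 16.8 kcal/mol, though it may overshoot there.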